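`[CH:6]#[N+:8][NH-:2].C[C:4]#[C:9]C=O`

You have two new bonds to make, C6-C9 and N2-C4: can you find them in the reaction as drawn? Here it is: `[CH:6]#[N+:8][NH-:2].C[C:4]#[C:9]C=O>>C[c:4]1[nH:2][n:8][cH:6][c:9]1C=O`. The step drawn here, read from left to right, is a 1,3-dipolar cycloaddition of a nitrile imine to an alkyne.

Start on the left side. What is the three-atom partner? It is the nitrile imine `[CH:6]#[N+:8][NH-:2]`, a chain of C6, N8 and N2, with one hydrogen on C6 and one on N2; N8 carries a formal positive charge and N2 a formal negative charge. And the other molecule? That is `C[C:4]#[C:9]C=O`, an alkyne whose C4 bears a methyl group and whose C9 bears an aldehyde group. On the right you have one neutral molecule, `C[c:4]1[nH:2][n:8][cH:6][c:9]1C=O`, a pyrazole: a ring of five atoms, N2, N8, C6, C9 and C4. What is gone? No bond breaks outright, but C6-N8 and C4-C9, triple bonds on the left, are double bonds in the ring.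

The energies are electronic, in the gas phase; each reaction energy is taken between the separate, relaxed molecules of the two sides; the two levels differ in how the energy is computed, not in the structures: the geometries are those of B3LYP-D3(BJ)/def2-SVP. This step's reaction energy reads -113.4 kcal/mol at M06-2X/def2-TZVP and -116.8 kcal/mol at ωB97M-V/def2-TZVP; that is a shift of -3.4 kcal/mol. Over 384 counted steps of this class, the same change of level shifts the reaction energy by -4.0 kcal/mol in the median, by -5.1 kcal/mol to -3.1 kcal/mol in eight of ten; this step, one of those counted, lies inside that span. For a further step of this class, the reaction energy at ωB97M-V/def2-TZVP is estimated as the one at M06-2X/def2-TZVP less 4.0 kcal/mol, with a margin of 1.1 kcal/mol, that span's farthest reach from its median; that margin is on the change of level alone. For this step the rule yields -113.4 kcal/mol less 4.0 kcal/mol, that is -117.4 kcal/mol; the value computed at ωB97M-V/def2-TZVP is -116.8 kcal/mol; the two values lie 0.6 kcal/mol apart, inside the margin.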